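In `[BH3-:9][NH3+:4]`, the boron atom B9 bears three hydrogens and a formal negative charge, and the bonded nitrogen atom N4 bears three hydrogens and a formal positive charge. In `C/[N:3]=[CH:7]/CC1CCC1`, the imine nitrogen N3 bears a methyl group, and the imine carbon C7 bears one hydrogen and a methylene group. That methylene group is attached to a cyclobutane ring of four carbon atoms. The reaction as drawn is `[BH3-:9][NH3+:4].C/[N:3]=[CH:7]/CC1CCC1>>[BH2:9][NH2:4].C[NH:3][CH2:7]CC1CCC1`. As drawn, from left to right, this step is a transfer of two hydrogens from an amine borane to an imine. Of the hydrogens on the amine borane, H4 stands on N4 and H9 stands on B9, on two bonded atoms; their new places, N3 and C7, are also two bonded atoms. The hydrogen from nitrogen is bound to nitrogen in the product, and the hydrogen from boron is bound to carbon. The H4-N4 bond breaks and the H4-N3 bond forms. The B9-H9 bond breaks and the H9-C7 bond forms. C7-N3 drops to a single bond. The product `C[NH:3][CH2:7]CC1CCC1` is a secondary amine with a new hydrogen on N3 and a new hydrogen on C7. In the second product, `[BH2:9][NH2:4]`, B9 and N4 bear two hydrogens each, and both atoms are formally uncharged. Both barriers count from the separated molecules, at B3LYP-D3(BJ)/def2-SVP, with geometries and harmonic frequencies of that level, as ideal gases at 298.15 K and 1 atm each; in this class two molecules meet at the saddle point. To the electronic barrier are added the changes in zero-point energy and thermal enthalpy and the entropy term, which is minus the temperature times the change in entropy. The electronic barrier of this step, 4.6 kcal/mol, becomes 14.4 kcal/mol in free energy: the correction amounts to +9.8 kcal/mol. By itself the entropy term is +12.3 kcal/mol: two molecules that moved freely are one unit at the saddle point, and that motion is now vibration. Over 84 counted steps of the class: a median correction of +10.3 kcal/mol, +9.1 kcal/mol to +11.7 kcal/mol for four in five; this step's correction lies inside that range. The rule to carry over: electronic barrier plus 10.3 kcal/mol gives the barrier in free energy, within 1.4 kcal/mol for at least four in five counted steps. Here: 14.9 kcal/mol by the sum, 14.4 kcal/mol by the calculation: 0.5 kcal/mol apart, inside the margin. On the same geometries the more reliable ωB97M-V/def2-TZVP gives this step an electronic barrier of 11.6 kcal/mol.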